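We begin at the board with the bonds in play, and we draw the whole step: `[Au+:4]<-1(<-[P:3](C(C)C)(C(C)C)C(C)C)<-[C:1](C)#[C:2]1c1ncc(Nc2ccc(Oc3ccc(C4CC4)cc3)cc2)nc1[NH2:5]>>[Au:4]([C:2]1c2c(nc(Nc3ccc(cc3)Oc3ccc(cc3)C3CC3)cn2)[NH2+:5][C:1]=1C)<-[P:3](C(C)C)(C(C)C)C(C)C`. As drawn, C1-N5 forms while Au4-C1 breaks. What happens here is the closure of a five-membered ring by a neighbouring heteroatom on a gold-bound alkyne. Let us read the start: Au4 holds the alkyne C1-C2 side-on, C1 carries a methyl group, and C2 sits on a pyrazine ring. The ring carbon beside that attachment carries the amino nitrogen N5, and elsewhere on the pyrazine we find an arylamino group that runs through an ether oxygen to a cyclopropyl-bearing benzene ring. At the start Au4 carries triisopropylphosphine. In the end form, Au4 sits on C2 alone and keeps its phosphine, while C1 and N5 belong to a new ring fused to the pyrazine, with N5 drawn as an ammonium nitrogen. The origin of both energies and geometries is the neural network potential OrbMol v2. The whole is a cation with one charge, treated without a counterion.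

The forecaster was given the drawing, the kind of step, the method and a note on the starting form, and no number. It judged the phosphine a strong donor, one that left the gold a good but not extreme activator of the alkyne and held the vinyl gold product firmly. It reasoned that the methyl group on C1 supported positive charge while the electron-poor pyrazine on C2 did not, which let the gold slip toward C2 and left C1 open to attack. It rated N5 a weak nucleophile, its electrons shared with the pyrazine and pulled on by the ring nitrogens, with only some density returned by the distant arylamino group. It then counted the cost of drawing N5 out of that sharing and of bending the alkyne inside the forming ring, and these together pointed to a moderately high barrier. It pictured the product as an ammonium-type nitrogen in a non-aromatic ring with nothing around to relieve the charge, and it let the new carbon-nitrogen bond and the gold-vinyl bond repay much of that but not all, leaving a mild net cost. From that net cost it reasoned that the transition state came fairly late, with C1-N5 well advanced yet still longer than the final bond, and with Au4-C1 stretched as the gold moved onto C2.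

Now we open the computed profile. OrbMol v2 approximates ωB97M-V/def2-TZVPD; a small network trained at that level on like steps corrected its electronic energies. The electronic energies hold no zero-point energy. Gas-phase electronic energy is meant, measured from the first minimum. Our profile starts with a climb of 19.4 kcal/mol to the saddle point. One initial conformer underlies the barrier. The guess of 20.0 kcal/mol for the barrier proved 0.6 kcal/mol too high. The step ends 1.0 kcal/mol above its start, which leaves a barrier that comes to 18.4 kcal/mol for the way back. The forecast of 7.0 kcal/mol for end minus start turned out 6.0 kcal/mol too high.

How far has N5 travelled toward C1? At the transition state C1-N5 is 2.26 Å, in the second minimum 1.52 Å. On C1-N5 in the transition structure the forecaster offered 1.85 Å, which is 0.41 Å too short. And what does the metal do meanwhile? Au4-C1 comes to 2.82 Å in the transition state, against 2.32 Å in the first minimum and 3.08 Å in the second minimum. The guess for Au4-C1 at the saddle, 2.75 Å, ended up 0.07 Å too short. We follow the gold onto C2 next. Au4-C2 runs from 2.27 Å through 2.10 Å at the saddle point to 2.07 Å. In the first minimum C2-C1 is 1.23 Å, at the transition state 1.26 Å, in the second minimum 1.34 Å. In the first minimum the angle Au4-C2-C1 is 77°, at the transition state 112°, in the second minimum 129°. At the saddle point the angle P3-Au4-C2 is 175°, in the second minimum 178°. Only this one step of the cycle was computed.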